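Which groups sit on the reacting atoms? The methyl member is drawn as `O=c1o[cH:1][cH:5][cH:6][cH:3]1.C[C:8](C)=[CH2:7]>>C[C:8]1(C)[C@H:1]2OC(=O)[C@H:3]([CH:6]=[CH:5]2)[CH2:7]1`. In the ring `O=c1[cH:3][cH:6][cH:5][cH:1]o1`, C1 is bonded to the ring oxygen and carries one hydrogen, while C3 is bonded to the carbonyl carbon and carries one hydrogen. In the alkene `[CH2:7]=[C:8](C)C`, C7 is a methylene end with two hydrogens, and C8 carries two methyl groups. Two bonds form, C3-C7 and C1-C8. C7-C8, C1-C5 and C3-C6 drop to single bonds and C6-C5 rises to a double bond. C8 then has four carbon neighbours.

What differs in the other member? The isopropyl member starts from the same ring and from the alkene `[CH2:7]=[C:8](C)C(C)C`. One methyl group on C8 has given way to an isopropyl group, and everything else drawn stays as it was. The change sits directly on an atom that gains a bond.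

What should this one change do? The forecaster assumed that methyl and isopropyl would act alike as simple alkyl groups, and it expected no meaningful electronic difference. The forecaster reasoned that a branched group on C8 would make the approach tighter and add repulsive contact. It expected the effect to stay limited because the isopropyl group could turn a hydrogen toward the ring. It expected the extra carbons to recover some attraction and offset part of the repulsion. The forecaster expected the methyl member to have the lower barrier, and it guessed a definite gap.

Unless something else is named, an energy here is an electronic energy at ωB97M-V/def2-TZVP on geometries from B3LYP-D3(BJ)/def2-SVP in the gas phase, and a barrier is counted from the separated molecules. The blind forecast that the methyl member would have the lower barrier holds: the barrier in electronic energy above the separated molecules at ωB97M-V/def2-TZVP//B3LYP-D3(BJ)/def2-SVP in the gas phase for the isopropyl member, 24.0 kcal/mol, is higher than that for the methyl member, 22.9 kcal/mol. On the size of the gap, the blind forecast of 1.5 kcal/mol for the gap by which the methyl member would lie below the other, both barriers taken in electronic energy above the separated molecules at ωB97M-V/def2-TZVP//B3LYP-D3(BJ)/def2-SVP in the gas phase, came out 0.4 kcal/mol too large, which counts as a hit.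

What separates the two barriers in the calculation? The barrier in electronic energy above the separated molecules at ωB97M-V/def2-TZVP//B3LYP-D3(BJ)/def2-SVP in the gas phase of the isopropyl member lies 1.1 kcal/mol above that of the methyl member.

What happens at the changed carbon? The bond there is C1-C8. The methyl member shows C1-C8 measuring 2.21 Å at the transition state of the methyl member. The isopropyl member shows C1-C8 measuring 2.24 Å at the transition state of the isopropyl member.

How does C3-C7, at the methylene end, stand beside it? C3-C7 at the transition state of the methyl member, 2.22 Å, and C1-C8, 2.21 Å, are about the same. C3-C7 at the transition state of the isopropyl member, 2.20 Å, is shorter than C1-C8, 2.24 Å.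

How far has each bond come? The bond orders are of Wiberg's kind, in the IAO basis, at B3LYP-D3(BJ)/def2-SVP. C3-C7 and C1-C8 are about equally far along at the transition state of the methyl member, and at the transition state of the isopropyl member, C3-C7 and C1-C8 are about equally far along. The two members are about the same in the C3-C7 distance, the share of its change in bond order that C3-C7 has made and the share of its change in bond order that C1-C8 has made, all at the transition state.

Where on the path do the two saddle points stand? The transition state is early in both members.

Where does the step end? The reaction energy in electronic energy between the separate, relaxed molecules of the two sides at ωB97M-V/def2-TZVP//B3LYP-D3(BJ)/def2-SVP in the gas phase for the methyl member, -29.2 kcal/mol, and that for the isopropyl member, -28.7 kcal/mol, are about the same.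

One more pair of barriers remains. The barrier in electronic energy above the separated molecules at B3LYP-D3(BJ)/def2-SVP in the gas phase for the methyl member, 18.5 kcal/mol, and that for the isopropyl member, 19.3 kcal/mol, are about the same.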